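The forecaster thought of a linear dipole meeting an alkene when it looked at `CCC[C:5]#[N+:8][S-:9].CS[C:4](C)=[CH2:7]>>CCC[C:5]1=[N:8][S:9][C@@:4](C)(SC)[CH2:7]1`. The step drawn here, read from left to right, is a 1,3-dipolar cycloaddition of a nitrile sulfide to an alkene. Partner A is `CCC[C:5]#[N+:8][S-:9]`, which bears C5, N8 and S9, and partner B is `[CH2:7]=[C:4](C)SC`, which bears C4 and C7. Read off the drawing, C5 carries a propyl chain and is triply bonded to N8, and N8 is joined to S9. C4 bears a methyl group and a methylthio group, and its double bond runs to C7, a bare methylene end. The two new bonds are C5-C7 and S9-C4. The drawn product is a five-membered ring of three carbons, one nitrogen and one sulfur.

The forecaster reasoned that the terminal atoms C5 and S9 would carry the frontier coefficients of the dipole. It reasoned that the methylthio group on C4 would raise the occupied orbital of the alkene and polarize that orbital toward C7. The forecaster judged C5 to be the more electrophilic end of the dipole. C5 should therefore engage C7 first and most strongly, giving a fairly advanced partial bond. The forecaster argued that S9 would have to reach a carbon carrying both a methyl and a methylthio group. It reasoned that bonds to sulfur would be long and soft, so the S9-C4 contact should stay clearly longer than the forming carbon-carbon bond.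

For the energy, the forecaster pictured a high-energy, reactive dipole with small distortion penalties. It expected the electron-rich alkene to react readily with that dipole, and this pairing should fix the height of the barrier above the complex. On the position of the saddle point, the forecaster pictured a ring still far from closed. It reasoned that a large overall exothermicity would also place the transition state on the early side of the path.

The calculation takes up these questions in turn, beginning with the geometry of the saddle point. The optimised structure has a single imaginary frequency of 319i cm-1. Of the stretching of the two forming bonds in the imaginary mode, C5-C7 makes up 81%. Across the forming carbon-carbon contact, the structure shows a C5-C7 distance of 2.14 Å at the transition state. The forecast of 2.18 Å for C5-C7 came out 0.04 Å too long, which counts as a hit. The contact between sulfur and carbon stands at an S9-C4 distance of 3.07 Å. The forecast of 2.65 Å for S9-C4 came out 0.42 Å too short. For comparison, the finished ring has a C5-C7 distance of 1.52 Å at the product end of the path and an S9-C4 distance of 1.87 Å.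

Distances alone leave open how far the electrons have moved, and bond orders come next. By bond order is meant the Wiberg bond order in the IAO basis, by charge the IAO charge, at B3LYP-D3(BJ)/def2-SVP. The two forming bonds carry a C5-C7 bond order of 0.33 at the transition state and an S9-C4 bond order of 0.18. Inside the partners, the same structure has a C5-N8 bond order of 2.18 and a C7-C4 bond order of 1.56. C5-C7 has made 34% of its change in bond order, and S9-C4 has made 19% of its change in bond order. The two forming bonds have made 26% of their change in bond order on average. The same point on the path has a synchronicity of 0.73 at the transition state. Along the path the bonds change in one stage, and along the path S9-C4 lags behind C5-C7. The blind forecast that the transition state would be early holds: the saddle point is early.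

The electrons can also be followed between the two molecules. Partner B has given up 0.06 e of charge at the transition state, and partner A has taken up 0.06 e of charge at the transition state. The frontier orbitals offer a gap of 5.6 eV from the HOMO of partner B to the LUMO of partner A at B3LYP-D3(BJ)/def2-SVP and a gap of 5.8 eV from the HOMO of partner A to the LUMO of partner B at B3LYP-D3(BJ)/def2-SVP.

The energies remain to be told. Barriers are counted from the complex of the two partners; unless something else is named they are given in electronic energy, in the gas phase, at ωB97M-V/def2-TZVP//B3LYP-D3(BJ)/def2-SVP. The step as a whole comes to a reaction energy of -40.7 kcal/mol in electronic energy between the minima at the two ends of the path at ωB97M-V/def2-TZVP//B3LYP-D3(BJ)/def2-SVP in the gas phase. The height of the saddle point can be taken apart into the distortion of each partner and the interaction between them. The 12.7 kcal/mol of electronic energy to distort partner A, the 5.9 kcal/mol of electronic energy to distort partner B and the electronic interaction energy of -16.5 kcal/mol between them add up to the barrier of 2.1 kcal/mol in electronic energy above the separated molecules at B3LYP-D3(BJ)/def2-SVP in the gas phase. The electronic distortion energy of partner B at B3LYP-D3(BJ)/def2-SVP in the gas phase, 5.9 kcal/mol, is smaller than that of partner A, 12.7 kcal/mol. A continuum medium enters next. Going from the gas phase to the SMD (solvation model based on density) continuum model of toluene at B3LYP-D3(BJ)/def2-SVP, in electronic energy, raises the barrier, counted from the separated molecules, by 2.5 kcal/mol. Going from the gas phase to the SMD (solvation model based on density) continuum model of acetonitrile at B3LYP-D3(BJ)/def2-SVP, in electronic energy, raises the barrier, counted from the separated molecules, by 3.5 kcal/mol. For the step itself, the calculation reaches a barrier in electronic energy above the complex of the two partners at ωB97M-V/def2-TZVP//B3LYP-D3(BJ)/def2-SVP in the gas phase that comes to 17.9 kcal/mol. The blind forecast of 12.0 kcal/mol for the barrier in electronic energy above the complex of the two partners at ωB97M-V/def2-TZVP//B3LYP-D3(BJ)/def2-SVP in the gas phase came out 5.9 kcal/mol too low.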